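I start with what is drawn. `C[C:5]#[N+:8][CH2-:1]` has three atoms that matter. C1 is a methylene carbon with the formal negative charge. It is bound to N8, which has the formal positive charge, and N8 is bound by a triple bond to C5. C5 carries a methyl group. `C[C:7](C1CCC1)=[CH2:3]` is the alkene. C3 is a bare methylene end. C7 carries a methyl group and a cyclobutyl group.

So each molecule has one end with a substituent and one end with none. Two new carbon-carbon bonds have to form, and the ends can pair in two ways. I write down the fork now.

The first path pairs C5 with C3 and C1 with C7: `C[C:5]#[N+:8][CH2-:1].C[C:7](C1CCC1)=[CH2:3]>>C[C:5]1=[N:8][CH2:1][C@@:7](C)(C2CCC2)[CH2:3]1`. New bonds C5-C3 and C1-C7 form. This is the substituted carbon at unsubstituted carbon path. The second path pairs C5 with C7 and C1 with C3: `C[C:5]#[N+:8][CH2-:1].C[C:7](C1CCC1)=[CH2:3]>>C[C:5]1=[N:8][CH2:1][CH2:3][C@@:7]1(C)C1CCC1`. New bonds C5-C7 and C1-C3 form. This is the substituted carbon at substituted carbon path. On both paths C3-C7 drops to a single bond and C5-N8 drops to a double bond. Either way the drawn product has a five-membered ring with one nitrogen in it.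

What should decide between the two pairings? The forecaster reasoned that C1 would be the strongly nucleophilic end of the first molecule, which is probably mistaken, since in a simple nitrile ylide the more nucleophilic end is usually the nitrile carbon, here C5. From its premise about C1, it reasoned that C5 would be the less reactive end. The forecaster thought that the two alkyl groups on C7 would make the alkene electron-rich. It expected the empty orbital of the alkene to lean toward C3, which is probably mistaken, since the alkyl groups should tilt that orbital, if anything, toward C7. The forecaster argued that C1 should therefore seek out C3. From the same premises, it reasoned that the pairing of C1 with C7 would set the nucleophilic end against the alkene carbon least able to accept electron density. It thought that the pairing of C5 with C7 would bring two substituted carbons together, but it judged that the electronic match should outweigh this. The forecaster expected that the substituted carbon at substituted carbon path would have the lower barrier. It guessed a size for the gap between the two barriers as well.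

Unless something else is named, an energy here is an electronic energy at ωB97M-V/def2-TZVP on geometries from B3LYP-D3(BJ)/def2-SVP in the gas phase and a barrier is counted from the separated molecules. The blind forecast that the substituted carbon at substituted carbon path would have the lower barrier holds: the barrier in electronic energy above the separated molecules at ωB97M-V/def2-TZVP//B3LYP-D3(BJ)/def2-SVP in the gas phase on the substituted carbon at substituted carbon path, 8.2 kcal/mol, is lower than that on the substituted carbon at unsubstituted carbon path, 9.4 kcal/mol. As for the size of the gap, the blind forecast of 2.5 kcal/mol for the gap by which the substituted carbon at substituted carbon path would lie below the other, both barriers taken in electronic energy above the separated molecules at ωB97M-V/def2-TZVP//B3LYP-D3(BJ)/def2-SVP in the gas phase, came out 1.3 kcal/mol too large, which counts as a hit.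

I fix the result before I go on. The barrier in electronic energy above the separated molecules at ωB97M-V/def2-TZVP//B3LYP-D3(BJ)/def2-SVP in the gas phase of the substituted carbon at substituted carbon path lies 1.2 kcal/mol below that of the substituted carbon at unsubstituted carbon path, and the substituted carbon at substituted carbon path is favoured over the substituted carbon at unsubstituted carbon path, of the paths computed.

Now I want to look inside the two transition states, one question at a time. I begin with the new bonds. Charges are IAO charges and bond orders are Wiberg bond orders in the IAO basis, at B3LYP-D3(BJ)/def2-SVP.

I take the first path. There, C5-C3 has made 24% of its change in bond order at the transition state of the substituted carbon at unsubstituted carbon path, and C1-C7 has made 23% of its change in bond order. C5-C3 and C1-C7 are about equally far along at the transition state of the substituted carbon at unsubstituted carbon path.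

I turn to the second path. Here, C5-C7 has made 23% of its change in bond order at the transition state of the substituted carbon at substituted carbon path, and C1-C3 has made 24% of its change in bond order. At the transition state of the substituted carbon at substituted carbon path, C1-C3 and C5-C7 are about equally far along.

Where do these saddle points stand on the way from the molecules to the ring? The transition state is early in both paths.

Next come the charges, and I begin with the two ends of the first molecule. The two paths are about the same in the charge on C5 and the charge on C1, all at the transition state.

The alkene carbons remain, and I set them side by side. The first path shows C3 with a charge of -0.31 e at the transition state of the substituted carbon at unsubstituted carbon path and C7 with a charge of -0.01 e. The second path shows C3 with a charge of -0.34 e at the transition state of the substituted carbon at substituted carbon path and C7 with a charge of 0.01 e.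

I leave the saddle points now and go to the two rings at the end of the paths. The reaction energy in electronic energy between the separate, relaxed molecules of the two sides at ωB97M-V/def2-TZVP//B3LYP-D3(BJ)/def2-SVP in the gas phase on the substituted carbon at unsubstituted carbon path, -77.2 kcal/mol, and that on the substituted carbon at substituted carbon path, -76.6 kcal/mol, are about the same.

One more pair of barriers remains to read. The first path comes to a barrier of 6.1 kcal/mol in electronic energy above the separated molecules at B3LYP-D3(BJ)/def2-SVP in the gas phase on the substituted carbon at unsubstituted carbon path. The second path comes to a barrier of 5.1 kcal/mol in electronic energy above the separated molecules at B3LYP-D3(BJ)/def2-SVP in the gas phase on the substituted carbon at substituted carbon path.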